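How high is the barrier for this step? Let us read the drawing first and reach the energies at the end.

`[Pd:1]<-1([c:2]2cc(c([nH]2)-c2ccc(S(=O)(=O)C)cc2)-c2ccc(F)cc2)(<-[CH2:5]=[CH2:6]1)([Br:4])<-[P:3](C)(C)C>>[Pd:1]<-12([Br:4])(<-[P:3](C)(C)C)<-[cH]3c(c(-c4ccc(cc4)S(=O)(C)=O)[nH][c:2]13[CH2:6][CH2:5]2)-c1ccc(F)cc1`

Both energies and geometries come from OrbMol v2 (a neural network potential). Start with what sits on the metal. The ligands of Pd1 at the start include trimethylphosphine and bromide. Pd1 also holds a pyrrole ring through C2, and it holds an ethene unit, C5-C6, side-on. The pyrrole ring carries a fluorophenyl group and a methylsulfonylphenyl group on neighbouring carbons, and its nitrogen bears a hydrogen. Both groups stay on the ring in the end drawing, and the nitrogen keeps its hydrogen.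

What happens here is an insertion of an alkene into a bond between palladium and an aryl carbon. Now find the atoms that move. In the drawing C2-C6 forms while Pd1-C6 breaks and Pd1-C2 loosens. The end drawing reads as a chain starting from the pyrrole ring: C2-C6, then C6-C5, then C5-Pd1. Both C5 and C6 are methylene carbons there.

The drawing leaves some matters open. Which ligand lies opposite which on Pd1? At the start C2 stands across Pd1 from Br4, at the end C5 from P3, and no rearranged form was examined. How does the alkene lie at the start? At the start the alkene already lies near the plane of the other ligands, and the cost of turning it from an upright form is not counted. What becomes of the pyrrole ring once it has moved? At the end the ring that moved is held side-on by Pd1, through C2 and a neighbouring carbon, drawn as two arrows.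

Now follow the shape through the three points. How far has the new link between carbons come at the top of the barrier? In the starting form C2-C6 is 2.72 Å, at the top of the barrier 1.94 Å, in the final form 1.50 Å. What happens inside the ethene unit? In the starting form C5-C6 is 1.35 Å, at the top of the barrier 1.42 Å, in the final form 1.52 Å. How do the contacts of the metal with the moving carbons respond? In the starting form Pd1-C2 is 2.00 Å, at the top of the barrier 2.07 Å. Pd1-C6 moves from 2.37 Å in the starting form to 2.42 Å at the top of the barrier and to 2.69 Å in the final form. Pd1-C5 passes from 2.10 Å at the top of the barrier to 2.04 Å in the final form. And what of the other ligands? Pd1-P3 stands at 2.30 Å at the top of the barrier, against 2.26 Å in the starting form and 2.39 Å in the final form. Pd1-Br4 runs from 2.53 Å through 2.48 Å at the top of the barrier to 2.44 Å. In the starting form the angle P3-Pd1-Br4 is 86°, at the top of the barrier 88°, in the final form 88°.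

OrbMol v2 aims to copy ωB97M-V/def2-TZVPD; a small network taught at this level on like steps corrected the electronic energies. With the shape in hand, we can return to the opening question. Numbers mean gas-phase electronic energy, counted from the first minimum. The answer is a climb of 15.3 kcal/mol to the saddle point. The barrier belongs to a single initial conformer. The end lies 6.3 kcal/mol below the start. From that end, the profile gives a barrier that comes to 21.6 kcal/mol for the way back. Only this step of the cycle was calculated.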